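`C=C/[CH:2]=[CH:9]\[CH:4]=[CH:1]/[CH2:5]CO>>C=C[CH2:2]/[CH:9]=[CH:4]\[CH:1]=[CH:5]\CO`

`C=C/[CH:2]=[CH:9]\[CH:4]=[CH:1]/[CH2:5]C(F)(F)F>>C=C[CH2:2]/[CH:9]=[CH:4]\[CH:1]=[CH:5]\C(F)(F)F`

The two reactions drawn here belong to one class: read from left to right, each is a [1,5]-sigmatropic hydrogen shift.

Same in the hydroxymethyl member and the trifluoromethyl member: the reacting skeleton. Each reactant is an open-chain conjugated triene, with a vinyl group on C2, double bonds C9-C2 and C1-C4, and C9 joined to C4 by a single bond. C1 is joined to C5, a saturated carbon that carries two hydrogens, one of them named H5. C2 and C5 are the two ends of the five-carbon stretch C2, C9, C4, C1, C5. In both reactions H5-C5 breaks and H5-C2 forms. In the same step C9-C2 drops to a single bond, C1-C4 drops to a single bond, C4-C9 rises to a double bond and C5-C1 rises to a double bond. The one change sits on C5: the hydroxymethyl member has a hydroxymethyl group there, the trifluoromethyl member a trifluoromethyl group. Note for later: that puts the changed group directly on an atom that loses a bond, the carbon giving up H5. Each product keeps its group on C5, now a doubly bonded carbon at the end of a conjugated diene running C9, C4, C1, C5. C2 is now a saturated carbon linking this diene to the untouched vinyl group.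

Both members' barriers are counted from the reactant at its lowest located minimum; a gap is called only where it is larger than 1.0 kcal/mol; all barriers here are electronic energies from one level, B3LYP-D3(BJ)/def2-SVP; each structure is the one optimised in the gas phase, with the solvent model added by a single-point calculation.

In the gas phase one finds a barrier of 43.0 kcal/mol for the hydroxymethyl member and of 40.3 kcal/mol for the trifluoromethyl member, a gap of 2.7 kcal/mol with the trifluoromethyl member as the lower.

In a conductor-like polarizable continuum model of toluene, the hydroxymethyl member has a barrier of 42.7 kcal/mol and the trifluoromethyl member one of 41.0 kcal/mol: the two lie 1.7 kcal/mol apart, and the trifluoromethyl member has the lower barrier.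

Going from the gas phase to the conductor-like model of toluene, the barrier of the hydroxymethyl member moves by -0.3 kcal/mol, that of the trifluoromethyl member by +0.7 kcal/mol; taken as the trifluoromethyl member's barrier less the hydroxymethyl member's, the gap is -2.7 kcal/mol in the gas phase and -1.7 kcal/mol in the conductor-like model of toluene, a move of 1.0 kcal/mol.

Among 155 counted pairs that 114 reactions of the class form, a barrier's move has a median size of 0.2 kcal/mol, a gap's move one of 0.1 kcal/mol, and eight of ten gaps move by no more than 0.3 kcal/mol; where the gap is called in the gas phase, in 61 pairs, the order holds in the conductor-like model of toluene in 59, turns in none and is too close to call in 2; the count takes in this pair too.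

Where a further pair of the class comes in, the gap in the conductor-like model of toluene is usually found within 0.3 kcal/mol of the gap in the gas phase; a single barrier is another matter: its median move, 0.2 kcal/mol, is at least twice the gap's, 0.1 kcal/mol; how true the continuum model is lies outside these numbers.

For this pair the gap's move is 1.0 kcal/mol: beyond the 0.3 kcal/mol that covers eight cases of ten; the pair's order holds: the trifluoromethyl member has the lower barrier in the gas phase and in the conductor-like model of toluene.

How often such an estimate holds was counted on some computed cases of the class; for further cases it may hold less often.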